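The forecaster could see the drawing and the bonds that change; it could see no number of the calculation, no energy, no length and no charge. The reaction as drawn is `C[CH:5]([O:8][NH:9]O)[CH3:6]>>C[CH-:5]/[O+:8]=[N:9]\O.[CH4:6]`. On the left stands one molecule. C5 carries two methyl groups, one of them C6, and it is also joined to O8. O8 is joined to N9, and N9 bears a hydroxyl group and the hydrogen H9. On the right stand two fragments. One is methane, made of C6 and H9. The other keeps C5, O8 and N9, with a formal negative charge on C5, a formal positive charge on O8 and a double bond between that oxygen and N9. As drawn, C6-H9 forms, C5-C6 breaks and N9-H9 breaks.

The forecaster reasoned that H9 would cross to C6 while C5-C6 would part. The forecaster judged the arrangement awkward, since the hydrogen would have to bridge a nitrogen and a carbon held apart by the oxygen and the central carbon. The forecaster reasoned that the fragment left behind would be a costly species, a carbanion on C5 next to a positively charged oxygen. The forecaster thought the hydroxyl group and the remaining methyl group would offer that fragment scant help. The forecaster judged N9-H9 a reasonably strong bond, and it reasoned that the hydrogen transfer would add scant driving force. The forecaster concluded that the step would be strongly endothermic, and it guessed a figure for the barrier. The forecaster concluded that the transition state would be late. At that point C5-C6 should be largely broken, and C6-H9 should be nearly formed, and N9-H9 should be well stretched. The forecaster guessed a length for C5-C6 and another for C6-H9.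

Now to the calculation, and to the energies. For these, unless something else is named, an energy here is an electronic energy at ωB97M-V/def2-TZVP on geometries from B3LYP-D3(BJ)/def2-SVP in the gas phase, and a barrier is counted from the minimum at the reactant end of the path. Where do the two ends of the path lie? The computed step comes with a reaction energy of 51.1 kcal/mol in electronic energy between the minima at the two ends of the path at ωB97M-V/def2-TZVP//B3LYP-D3(BJ)/def2-SVP in the gas phase. And how high is the climb? The calculation gives a 79.2 kcal/mol barrier in electronic energy above the minimum at the reactant end of the path at ωB97M-V/def2-TZVP//B3LYP-D3(BJ)/def2-SVP in the gas phase. The blind forecast of 82.0 kcal/mol for the barrier in electronic energy above the minimum at the reactant end of the path at ωB97M-V/def2-TZVP//B3LYP-D3(BJ)/def2-SVP in the gas phase lies 2.8 kcal/mol over the calculated value.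

What do the bonds look like on the way over? The breaking carbon-carbon bond is the place to begin. The optimised structures have C5-C6 at 1.53 Å at the reactant end of the path and C5-C6 at 2.29 Å at the transition state. The forecast of 2.25 Å for C5-C6 is 0.04 Å shorter than the calculated value and counts as a hit. Next comes the bond that makes methane, with C6-H9 at 1.10 Å at the product end of the path and C6-H9 at 1.33 Å at the transition state. The forecast of 1.25 Å for C6-H9 is 0.08 Å shorter than the calculated value and counts as a hit. For the bond that the hydrogen leaves, the path runs from N9-H9 at 1.03 Å at the reactant end of the path to N9-H9 at 1.38 Å at the transition state.

Lengths are one way of reading a structure, and electron counts are another. On those counts, the bond orders are of Wiberg's kind, in the IAO basis and the charges are IAO charges, at B3LYP-D3(BJ)/def2-SVP. C6 and H9 are the two atoms that finish as methane. The calculation places -0.40 e on C6 at the reactant end of the path and -0.57 e on C6 at the transition state. Beside these stand 0.24 e on H9 at the reactant end of the path and 0.19 e on H9 at the transition state. The structure at the top of the climb carries C6-H9 with a bond order of 0.53 and C5-O8 with a bond order of 1.28. The bond order of C5-C6 at the transition state, 0.36, and that of N9-H9, 0.40, are about the same.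

How far has each bond come by then? C5-C6 has made 65% of its change in bond order at the transition state. N9-H9 has made 56% of its change in bond order, and C6-H9 has made 54% of its change in bond order. At the transition state, N9-H9 and C6-H9 are about equally far along. Along the path the bonds change in one stage. On average the three forming and breaking bonds stand at 58% of their change in bond order at the transition state. The blind forecast that the transition state would be late does not hold: the transition state is central.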